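Let us start with what stands on the board. One molecule is `C=C=O`, with labels `O=[C:9]=[CH2:1]`: a methylene end, C1, is double-bonded to C9, and C9 carries a double-bonded oxygen. The other molecule is `O=c1[nH]c1=O`, with labels `O=[c:2]1[nH][c:7]1=O`: a ring of three atoms, namely C2, C7 and a nitrogen that bears a hydrogen. Both C2 and C7 carry an oxygen outside the ring, and both are bonded to the nitrogen.

Now the product, `O=[C:9]1[CH2:1][C:7](=O)N[C:2]1=O`. It is a ring of five atoms, and we can walk around it: C9, C1, C7, the nitrogen, C2, and back to C9. So C1 and C9 have been set between C7 and C2. We read the bond changes off the drawings. C1-C7 forms. C2-C9 forms. C2-C7 breaks. C1-C9 drops to a single bond. The nitrogen keeps both of its carbon neighbours, and all three oxygens stay where they are drawn. At the saddle point the reacting atoms C1, C9, C2 and C7 make up a ring of four atoms.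

The saddle point and the minima on both sides were optimised at B3LYP-D3(BJ)/def2-SVP; we keep those structures and only put other levels on them. What do we want to know? How high is the barrier at the level of the geometries? What does each of the other levels make of it? Which way does each of them shift it, and by how much? What does the dispersion term contribute?

Before any energy, our convention: unless something else is named, an energy here is an electronic energy at B3LYP-D3(BJ)/def2-SVP in the gas phase, and a barrier is counted from the separated molecules.

We take the barriers as a set: with the saddle point and the minima on both sides kept as optimised at B3LYP-D3(BJ)/def2-SVP, the barrier in electronic energy above the separated molecules in the gas phase comes to 33.0 kcal/mol at B3LYP-D3(BJ)/def2-SVP, 37.3 kcal/mol at B3LYP/def2-SVP, 35.5 kcal/mol at M06-2X/def2-TZVP and 34.1 kcal/mol at ωB97M-V/def2-TZVP.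

Next we turn to the dispersion term, where at B3LYP-D3(BJ)/def2-SVP, in electronic energy, the D3(BJ) dispersion term lowers the barrier, counted from the separated molecules, by 4.3 kcal/mol.

Now the shifts against the level of the geometries, in the same order of levels. For the one, going from B3LYP-D3(BJ)/def2-SVP to M06-2X/def2-TZVP//B3LYP-D3(BJ)/def2-SVP, in electronic energy in the gas phase, raises the barrier, counted from the separated molecules, by 2.4 kcal/mol.

For the other, going from B3LYP-D3(BJ)/def2-SVP to ωB97M-V/def2-TZVP//B3LYP-D3(BJ)/def2-SVP, in electronic energy in the gas phase, raises the barrier, counted from the separated molecules, by 1.1 kcal/mol.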